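`Fc1cc(F)cc([C:7]#[N+:3][CH2-:1])c1.c1coc([C:8]#[N:6])n1`

Two bonds have to be made, C7-C8 and C1-N6, and the reaction as drawn is `Fc1cc(F)cc([C:7]#[N+:3][CH2-:1])c1.c1coc([C:8]#[N:6])n1>>Fc1cc(F)cc([C:7]2=[N:3][CH2:1][N:6]=[C:8]2c2ncco2)c1`. On the left stands `[CH2-:1][N+:3]#[C:7]c1cc(F)cc(F)c1`. Its chain runs from the difluorophenyl ring to C7, on to N3 and out to the methylene carbon C1, with a formal positive charge on N3 and a formal negative charge on C1. The second reactant is `[N:6]#[C:8]c1ncco1`, a five-membered ring with one oxygen and one nitrogen in it. That ring carries the cyano group, with C8 attached to the ring and N6 as the cyano nitrogen. The drawing pairs the atoms: C7 ends up joined to C8, and C1 ends up joined to N6. C7 and C1 are the two ends of the chain, C8 and N6 are the two atoms of the cyano group, so a ring closes. The product is `Fc1cc(F)cc([C:7]2=[N:3][CH2:1][N:6]=[C:8]2c2ncco2)c1`, with a new five-membered ring of three carbons and two nitrogens. Both of the old rings stay on as substituents of the new one. C8-N6 is a triple bond on the left and a double bond on the right, and so is N3-C7. The methylene carbon C1 now stands between N3 and N6.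

The step drawn here, read from left to right, is a 1,3-dipolar cycloaddition of a nitrile ylide to a cyano group.

What I want from the calculation is the path itself, walked from the reactant end. One note on the energies: what follows is electronic energy at B3LYP-D3(BJ)/def2-SVP in the gas phase, with each barrier counted from the complex of the two partners, wherever nothing else is named. One note on the bonds: by bond order is meant the Wiberg bond order in the IAO basis. The atoms to watch are C7 and C8, and C1 and N6. At 26% of the stretch of the path in which the bonds change, the electronic energy at B3LYP-D3(BJ)/def2-SVP in the gas phase is 8.9 kcal/mol above the complex of the two partners, with C7-C8 at 2.37 Å (bond order 0.16), C1-N6 at 2.55 Å (0.13).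

Where does the transition state lie? The transition state is reached at 38% of the stretch of the path in which the bonds change. How far have the bond changes come there? Judged by how far the bond changes have come at the transition state, 23% on average (under 40% early, over 60% late), the transition state is early; the per cent of the stretch says where it lies on the way, which is another measure. How high does the path go? The calculation finds a barrier that comes to 9.9 kcal/mol in electronic energy above the complex of the two partners at B3LYP-D3(BJ)/def2-SVP in the gas phase. A second energy calculation on that structure gives a barrier that comes to 10.6 kcal/mol in electronic energy above the complex of the two partners at ωB97M-V/def2-TZVP//B3LYP-D3(BJ)/def2-SVP in the gas phase. The path has a single stage.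

Back to C7-C8 and C1-N6: at 76% of the stretch of the path in which the bonds change, the electronic energy at B3LYP-D3(BJ)/def2-SVP in the gas phase is 14.0 kcal/mol below the complex of the two partners, with C7-C8 at 1.79 Å (bond order 0.78), C1-N6 at 1.89 Å (0.74). At 76% of that stretch the path is not yet at its end: the energy there lies 41.1 kcal/mol above the minimum at the product end of the path. The step has a reaction energy of -55.1 kcal/mol in electronic energy between the minima at the two ends of the path at B3LYP-D3(BJ)/def2-SVP in the gas phase.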